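Note to self: read the drawn atoms before touching any energy.

On the ketene side, `Clc1cccc([C:1]([CH:10]=[C:2]=[O:7])=[O:6])c1`, C1 is a carbonyl carbon with O6 on it and a chlorophenyl ring beside it, the chlorine meta to the point of attachment. Next to C1 stands C10, which bears one hydrogen. C10 is double-bonded to C2, the ketene carbon, and C2 is double-bonded to O7. On the other side, `CO[C:5]#[CH:8]`, the methoxy group sits on C5, and C5 is triple-bonded to C8, a terminal carbon with one hydrogen.

The product is `CO[c:5]1[o:6][c:1](-c2cccc(Cl)c2)[cH:10][c:2](=[O:7])[cH:8]1`. The ring in that product has six members, five carbons and one oxygen. Walk around it: O6 is bonded to C1 and C5, and the chlorophenyl ring and the methoxy group stand on those two carbons, flanking the ring oxygen. C2 stands across the ring from O6 and carries O7 as a carbonyl oxygen. C8 links C2 to C5.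

Hence the two alkyne carbons bridge the two ends of the ketene fragment: O6-C5 forms at one end, C2-C8 forms at the other. Those are the two new bonds, and no bond breaks outright. No hydrogen moves: C10 and C8 each carry one on both sides. Writing the ring with localised bonds, O6-C1 drops to a single bond, C10-C2 drops to a single bond, C1-C10 rises to a double bond, and C5-C8 drops to a double bond. The chlorophenyl ring and the methoxy group come through untouched.

How high is the barrier for this step?

Each number in a solvent rests on single points at the gas-phase geometries, in electronic energy at B3LYP-D3(BJ)/def2-SVP, and is set against the gas phase; the barrier is counted from the complex of the two partners; up to 0.5 kcal/mol counts as about the same.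

The calculation puts this step at a barrier of 9.2 kcal/mol in the gas phase.

For acetonitrile, the conductor-like model raises the barrier by 1.0 kcal/mol; SMD raises it by 1.0 kcal/mol.

For toluene, the conductor-like model raises the barrier by 0.5 kcal/mol; SMD raises it by 0.2 kcal/mol: both count as about the same as in the gas phase.

In the conductor-like model the barrier comes out about the same in acetonitrile and in toluene: 0.5 kcal/mol apart.

Charges are IAO charges.

The labelled atoms are O6 and C1 of the carbonyl group, C10 beside it, C2 and O7 of the ketene unit, and C5 and C8 of the alkyne; at them O6-C5 and C2-C8 form, C1-C10 rises to a double bond, O6-C1 and C10-C2 drop to single bonds, and C5-C8 drops to a double bond.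

Signs aside, the labelled atoms bear about as much charge at the transition state as at the reactant end of the path.

Of every 100 steps computed alike whose labelled atoms bear about as much charge, signs aside, at the transition state, acetonitrile in the conductor-like model lowers the barrier in 46, leaves it about the same in 36 and raises it in 18: this step is one of the 18 with the higher barrier; in SMD acetonitrile raises this step's barrier.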